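What did the forecaster have to go on? Only the drawn structures, the list of bonds that change, and the level and medium asked for. It had no energy, no length, no bond order. I want to walk through the same ground and then see what the calculation says.

I begin with the molecules. Partner A is `C=CC[N+:3](=[CH2:1])[O-:7]`, which bears C1, N3 and O7, and partner B is `[CH2:6]=[CH:4]C=O`, which bears C4 and C6. The whole step is `C=CC[N+:3](=[CH2:1])[O-:7].O=C[CH:4]=[CH2:6]>>C=CC[N:3]1[CH2:1][C@@H:4](C=O)[CH2:6][O:7]1`. I read it atom by atom. C1 is a methylene carbon, doubly bonded to N3 as drawn. N3 carries a formal positive charge and the allyl group. O7 carries the formal negative charge. On the other molecule, C4 bears the formyl group and C6 is the terminal methylene carbon. C1-C4 forms. O7-C6 forms. C1-N3 drops to a single bond, and C4-C6 drops to a single bond. The product `C=CCN1C[C@@H](C=O)CO1` holds a ring of five atoms as drawn. The transition state is endo, with the formyl group s-cis to the C4-C6 double bond, and its reacting atoms make a ring of five.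

Now the forecast. The forecaster reasoned that the oxygen end of the dipole and the terminal alkene carbon would carry the main orbital interaction. It expected the oxygen-carbon bond to be somewhat more advanced for that reason. The forecaster thought the carbon bearing the formyl group would be the less electrophilic one, so the carbon-carbon bond should trail slightly. It expected the difference between the two bonds to stay small, because the methylene end of the dipole has no substituent. The forecaster reasoned that additions of this sort would release energy and should therefore pass through a central transition state. For the barrier it assumed a complex of the two molecules as the starting point, and it expected a small extra cost for joining the dipole carbon to the substituted alkene carbon.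

That is the forecast. I move to the geometry of the saddle point. I take the carbon-carbon contact as my opening question. The optimised structure has C1-C4 measuring 2.32 Å at the transition state. The forecast of 2.24 Å for C1-C4 came out 0.08 Å too short, which counts as a hit. At the far end of the path I find C1-C4 measuring 1.57 Å at the product end of the path.

Next the oxygen-carbon contact. Here the saddle point shows O7-C6 measuring 1.85 Å at the transition state. On this length, the forecast of 2.16 Å for O7-C6 came out 0.31 Å too long. The finished ring has O7-C6 measuring 1.44 Å at the product end of the path.

Lengths are one gauge. Bond orders are another, and I need a convention for them: the charges are IAO charges and the bond orders are of Wiberg's kind, in the IAO basis, at B3LYP-D3(BJ)/def2-SVP. With that fixed, the bond order of C1-C4 at the transition state, 0.30, is smaller than that of O7-C6, 0.52. How far along is each bond? C1-C4 has covered 31% of the way to its product bond order at the transition state, and O7-C6 has covered 51% of the way to its product bond order. The difference between the two bonds is larger than the forecaster expected. Over both, the two forming bonds have made 41% of their change in bond order on average. As to where the saddle point lies on the way, the blind forecast that the transition state would be central holds: the transition state is central.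

I also want to know which way the electrons go. In the frontier orbitals, the gap from the HOMO of partner B to the LUMO of partner A at B3LYP-D3(BJ)/def2-SVP, 6.5 eV, is larger than the gap from the HOMO of partner A to the LUMO of partner B at B3LYP-D3(BJ)/def2-SVP, 4.0 eV. In the computed charges, partner A has given up 0.14 e of charge at the transition state.

Now energies. I state the convention once: the level is ωB97M-V/def2-TZVP//B3LYP-D3(BJ)/def2-SVP in the gas phase and the energies are given in electronic energy, unless something else is named; a barrier is counted from the complex of the two partners. What does bending the two molecules cost, and what do they get back? The 13.6 kcal/mol of electronic energy to distort partner A, the 12.1 kcal/mol of electronic energy to distort partner B and the electronic interaction energy of -27.3 kcal/mol between them add up to the barrier of -1.6 kcal/mol in electronic energy above the separated molecules at B3LYP-D3(BJ)/def2-SVP in the gas phase.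

What lies at the end of the path? The calculation finds a reaction energy of -27.0 kcal/mol in electronic energy between the minima at the two ends of the path at ωB97M-V/def2-TZVP//B3LYP-D3(BJ)/def2-SVP in the gas phase.

The climb is my remaining question. From the complex, the saddle point stands at a barrier of 9.5 kcal/mol in electronic energy above the complex of the two partners at ωB97M-V/def2-TZVP//B3LYP-D3(BJ)/def2-SVP in the gas phase. The blind forecast of 14.0 kcal/mol for the barrier in electronic energy above the complex of the two partners at ωB97M-V/def2-TZVP//B3LYP-D3(BJ)/def2-SVP in the gas phase came out 4.5 kcal/mol too high.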